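In the reactant `O=C(c1cccc(-[c:2]2[n:3][s:5][c:9](=O)[o:4]2)c1)C(F)(F)F`, C2 carries a benzene ring, and that benzene ring bears a trifluoroacetyl group meta to its bond to C2. C9 carries an exocyclic carbonyl oxygen, while N3, S5 and O4 carry no substituent. The reaction as drawn is `O=C(c1cccc(-[c:2]2[n:3][s:5][c:9](=O)[o:4]2)c1)C(F)(F)F>>O=C(c1cccc([C:2]#[N+:3][S-:5])c1)C(F)(F)F.O=[C:9]=[O:4]`. As drawn, from left to right, this step is a loss of carbon dioxide from a 1,3,4-oxathiazol-2-one to a nitrile sulfide.

The heterocycle is a five-membered ring that runs C2, N3, S5, C9, O4 and back to C2. Within this ring, C2 stands between N3 and O4, and C9 stands between S5 and O4. The trifluoroacetyl group lies outside the bonds that change: its carbonyl carbon, its carbonyl oxygen and its three fluorine atoms stay as drawn, and the benzene ring stays attached to C2.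

Two bonds break, C2-O4 and S5-C9, and these two lie in the ring so that it divides into two fragments. One fragment holds C2, N3 and S5 with the benzene ring on C2. The other holds C9, O4 and the exocyclic oxygen. No bond forms between atoms that were apart in the reactant.

The second fragment is `O=[C:9]=[O:4]`, in which C9-O4 rises to a double bond and C9 bears two doubly bound oxygen atoms. The first fragment is `O=C(c1cccc([C:2]#[N+:3][S-:5])c1)C(F)(F)F`. In it, C2-N3 is drawn as a triple bond, C2 bears the benzene ring, N3 carries a formal positive charge, and the terminal S5 carries a formal negative charge.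

Gas phase, electronic energies, barriers from the reactant at its lowest located minimum; the geometries come from B3LYP-D3(BJ)/def2-SVP. This step's barrier is 35.1 kcal/mol at B3LYP/def2-SVP and 35.1 kcal/mol at B3LYP-D3(BJ)/def2-SVP: it moves by 0.0 kcal/mol. For that change the class's median is -0.2 kcal/mol over 97 steps computed alike; eight of ten lie between -0.4 kcal/mol and -0.1 kcal/mol; this step lies over the upper end of that span. A small median move, -0.2 kcal/mol: on a next step of this class computed alike allow for 0.2 kcal/mol around the barrier at B3LYP/def2-SVP with the median added: so near the sum came to the barrier at B3LYP-D3(BJ)/def2-SVP in eight of ten or more of these steps. Tried on this step: 34.9 kcal/mol expected, 35.1 kcal/mol found at B3LYP-D3(BJ)/def2-SVP: off by 0.2 kcal/mol, inside the allowance. B3LYP-D3(BJ)/def2-SVP puts this step's barrier too low: on the same geometries ωB97M-V/def2-TZVP gives 42.9 kcal/mol.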